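Could you walk me through this step: which bonds change, and how high is the barrier along the way?

Gladly, and we begin with nothing but the drawing. Here is the reaction as written: `C=C[N:6]=[N+:2]=[N-:4].CC(C)[C:9]1=[CH:7]CCC1>>C=C[N:6]1[N:2]=[N:4][C@@H:7]2CCC[C@:9]12C(C)C`. Take the left partner. Its chain of three nitrogens runs N6, N2, N4. N6 carries the vinyl group, N2 in the middle holds the formal positive charge, and N4 at the terminus holds the formal negative charge. Now take the right partner. Its double bond joins C9 and C7. C9 is a ring carbon that carries the isopropyl group, and C7 is a ring carbon that carries one hydrogen. The ring of this alkene has five carbons.

Next, compare the two sides of the arrow. On the right, N6 is bonded to C9 and N4 is bonded to C7, so two bonds form: N6-C9 and N4-C7. N6, N2, N4, C7 and C9 now make up a new ring of five atoms, and it shares C9 and C7 with the carbon ring. As drawn, N6-N2 drops to a single bond, and C9-C7 drops to a single bond as well. Both formal charges are gone on the right. The isopropyl group stays on C9, C7 keeps its hydrogen, and the vinyl group stays on N6, with its carbon-carbon double bond drawn on both sides of the arrow.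

The step drawn here, read from left to right, is a 1,3-dipolar cycloaddition of an azide to an alkene.

The drawing gives us the start and the finish of the bonds, and the energy along the way has to come from the calculation. Two conventions come with it. Unless something else is named, an energy here is an electronic energy at B3LYP-D3(BJ)/def2-SVP in the gas phase and a barrier is counted from the complex of the two partners. By bond order is meant the Wiberg bond order in the IAO basis, by charge the IAO charge.

Now put your finger on N6 and C9, and on N4 and C7. 25% of the way along the stretch of the path in which the bonds change, the electronic energy at B3LYP-D3(BJ)/def2-SVP in the gas phase lies 15.9 kcal/mol above the complex of the two partners; N6-C9 measures 2.37 Å (bond order 0.15), N4-C7 measures 2.29 Å (0.21).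

Where does the transition state lie? The transition state lies at 39% of the stretch of the path in which the bonds change. And how high does it stand? The calculation finds a barrier that comes to 17.2 kcal/mol in electronic energy above the complex of the two partners at B3LYP-D3(BJ)/def2-SVP in the gas phase. Beside it stands a barrier that comes to 22.5 kcal/mol in electronic energy above the complex of the two partners at ωB97M-V/def2-TZVP//B3LYP-D3(BJ)/def2-SVP in the gas phase.

How far have the two forming bonds come there? At the transition state the two forming bonds stand, on average, at 32% of their change in bond order; under 40% counts as early and over 60% as late, so it is early; the per cent of the stretch measures something else, the place on the way. The path has a single stage.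

Return now to N6 and C9, and to N4 and C7, the same two pairs of atoms. 100% of the way along the stretch of the path in which the bonds change, the electronic energy at B3LYP-D3(BJ)/def2-SVP in the gas phase lies 15.0 kcal/mol below the complex of the two partners; N6-C9 measures 1.63 Å (bond order 0.86), N4-C7 measures 1.50 Å (0.97). The point at 100% of that stretch is not the path's end: its energy stands 10.2 kcal/mol above the minimum at the product end of the path. The step carries a reaction energy of -25.2 kcal/mol in electronic energy between the minima at the two ends of the path at B3LYP-D3(BJ)/def2-SVP in the gas phase.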